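Look at the two molecules before you think about any energy. The first is `C=CC[N+:5](=[CH2:8])[O-:3]`: N5 carries a formal positive charge, O3 a formal negative one, C8 is an unsubstituted methylene end, and an allyl group hangs on N5. The second is `FC(F)(F)[CH:1]=[CH2:2]`: an alkene made of C1 and C2, where C1 bears the trifluoromethyl group and C2 is a plain methylene end.

What has to happen to reach `C=CC[N:5]1[CH2:8][C@H:1](C(F)(F)F)[CH2:2][O:3]1`? C8-C1 forms and O3-C2 forms. In the drawing, C8-N5 drops to a single bond, and C1-C2 drops to a single bond as well. The product as drawn holds a ring of five members, with the trifluoromethyl group on the carbon next to C8 and the allyl group untouched on nitrogen. So the carbon end of the first molecule has met the substituted carbon of the alkene, and the oxygen end has met the methylene.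

And the saddle point? There the reacting atoms form a ring of five atoms, and its shape is exo. Its geometry, like those of the minima on both sides, was optimised at B3LYP-D3(BJ)/def2-SVP in the gas phase.

Now you can ask the questions that the drawing leaves open. How high is the barrier? What does the same step give when the energy is evaluated at two other levels? Before any number, one convention: what follows is electronic energy at B3LYP-D3(BJ)/def2-SVP in the gas phase wherever nothing else is named, with each barrier counted from the separated molecules.

Start with the geometry's own level, where the calculation finds a barrier of 3.1 kcal/mol in electronic energy above the separated molecules at B3LYP-D3(BJ)/def2-SVP in the gas phase. The step as a whole comes out with a -35.1 kcal/mol reaction energy in electronic energy between the separate, relaxed molecules of the two sides at B3LYP-D3(BJ)/def2-SVP in the gas phase.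

Take the next level by name. You get a barrier of 1.5 kcal/mol in electronic energy above the separated molecules at PBE0-D3(BJ)/def2-SVP//B3LYP-D3(BJ)/def2-SVP in the gas phase. As for the shift, going from B3LYP-D3(BJ)/def2-SVP to PBE0-D3(BJ)/def2-SVP//B3LYP-D3(BJ)/def2-SVP, in electronic energy in the gas phase, lowers the barrier, counted from the separated molecules, by 1.5 kcal/mol. The products side here shows a -42.5 kcal/mol reaction energy in electronic energy between the separate, relaxed molecules of the two sides at PBE0-D3(BJ)/def2-SVP//B3LYP-D3(BJ)/def2-SVP in the gas phase.

One level is left. What does it say about the climb? Its answer is a barrier of 5.0 kcal/mol in electronic energy above the separated molecules at ωB97X-D/def2-SVP//B3LYP-D3(BJ)/def2-SVP in the gas phase. Set against the starting level, going from B3LYP-D3(BJ)/def2-SVP to ωB97X-D/def2-SVP//B3LYP-D3(BJ)/def2-SVP, in electronic energy in the gas phase, raises the barrier, counted from the separated molecules, by 2.0 kcal/mol. For the whole step you then have a -42.0 kcal/mol reaction energy in electronic energy between the separate, relaxed molecules of the two sides at ωB97X-D/def2-SVP//B3LYP-D3(BJ)/def2-SVP in the gas phase. Outside that comparison, ωB97M-V/def2-TZVP, which benchmarks usually find more accurate, gives this step a barrier of 8.2 kcal/mol and a reaction energy of -37.6 kcal/mol on the same geometries.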